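`CC(=O)[C:1](C)=[N+:6]=[N-:3].COC(=O)C[C:2]#[CH:9]>>COC(=O)C[C:2]1=[CH:9][N:3]=[N:6][C@:1]1(C)C(C)=O`

`CC(=O)[C:1](C)=[N+:6]=[N-:3].c1cc([C:2]#[CH:9])ccn1>>CC(=O)[C@@:1]1(C)[N:6]=[N:3][CH:9]=[C:2]1c1ccncc1`

Read from left to right, both reactions drawn here are of one class: each is a 1,3-dipolar cycloaddition of a diazo compound to an alkyne.

The (methoxycarbonyl)methyl member and the 4-pyridyl member start from the same diazo compound, `CC(=O)[C:1](C)=[N+:6]=[N-:3]`. Its diazo carbon, C1, carries a methyl group and an acetyl group, and the diazo chain runs from C1 through N6 to the end nitrogen, N3. Each partner is a terminal alkyne: C9 carries the hydrogen, and C2 is the inner alkyne carbon.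

In both members two bonds form, C1-C2 and N3-C9. C1-N6 drops to a single bond, and C2-C9 goes from a triple bond to a double bond. No bond breaks as drawn.

The one change between the members sits on C2, an atom that takes on a new bond. In the (methoxycarbonyl)methyl member, C2 carries a methylene carbon, and that methylene carries a methyl ester. In the 4-pyridyl member, C2 is bonded directly to a pyridine ring, through the ring carbon across from the pyridine nitrogen.

Each product has a new ring of five atoms: C1, C2, C9, N3 and N6. The ring holds a carbon-carbon double bond between C2 and C9 and a nitrogen-nitrogen double bond between N3 and N6. C1 is now a ring carbon with four single bonds, still holding its methyl and acetyl groups, and the varied group stays on C2.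

Every barrier below is computed at B3LYP-D3(BJ)/def2-SVP in the gas phase; one set of geometries, from B3LYP-D3(BJ)/def2-SVP, serves both kinds of energy, and the harmonic frequencies come from there too; both members' barriers are counted from the separated molecules; at 1.0 kcal/mol or less a gap counts as too close to call; for the free energies every molecule counts as an ideal gas at 1 atm and 298.15 K; at the saddle point the two molecules move as one: of two molecules' translation and rotation only one molecule's is left, and the free energy counts that loss where the electronic energy does not.

The (methoxycarbonyl)methyl member comes to a barrier of 9.9 kcal/mol in electronic energy, the 4-pyridyl member to one of 12.0 kcal/mol; the (methoxycarbonyl)methyl member's is the lower by 2.1 kcal/mol.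

The barriers in free energy are 25.4 kcal/mol for the (methoxycarbonyl)methyl member and 25.8 kcal/mol for the 4-pyridyl member; the gap, 0.4 kcal/mol, is too close to call.

Between electronic energy and free energy the two barriers move by +15.5 kcal/mol (the (methoxycarbonyl)methyl member) and +13.8 kcal/mol (the 4-pyridyl member); taken as the 4-pyridyl member's barrier less the (methoxycarbonyl)methyl member's, the gap is +2.1 kcal/mol in electronic energy and +0.4 kcal/mol in free energy, a move of 1.7 kcal/mol.

Taking the counted pairs of the class together, 327 pairs of 313 reactions, the same change of the kind of energy moves a barrier by 12.8 kcal/mol in the median and a pair's gap by 0.6 kcal/mol, sizes without sign; eight of ten gaps move by 1.1 kcal/mol or less; of the 226 pairs whose gap is called in electronic energy, the order in free energy is the same in 196, the reverse in none and too close to call in 30; this pair is among those counted.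

As for a further pair of this class, the gap in free energy is estimated as the gap in electronic energy, plus or minus 1.1 kcal/mol in eight cases of ten; against a gap's 0.6 kcal/mol, a barrier's own median move is 12.8 kcal/mol: twice as much or more; how true the harmonic treatment is lies outside these numbers.

Here the gap moves by 1.7 kcal/mol, which is beyond the allowance of 1.1 kcal/mol; and the order that is called in electronic energy cannot be called in free energy.

How often such an estimate holds was counted on some computed cases of the class; for further cases it may hold less often.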